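`C1CCC([C@@H:9]([CH:5]=[CH2:1])[S:8][C:7]#[N:2])C1>>C1CCC(/[CH:9]=[CH:5]/[CH2:1][N:2]=[C:7]=[S:8])C1`

`c1coc([C@@H:9]([CH:5]=[CH2:1])[S:8][C:7]#[N:2])c1>>c1coc(/[CH:9]=[CH:5]/[CH2:1][N:2]=[C:7]=[S:8])c1`

One class holds both reactions shown: taken from left to right as drawn, either one is a [3,3]-sigmatropic rearrangement of an allylic cyanate or thiocyanate to an isocyanate or isothiocyanate.

The same six reacting atoms stand in both reactions: C1, C5, C9, S8, C7 and N2. On the left-hand side of the cyclopentyl member and of the 2-furyl member, C9 carries a hydrogen, the varied group, a vinyl unit C5-C1 with C1 as its methylene end, and the sulfur S8 of a thiocyanate, in which C7 is joined to the nitrile nitrogen N2. The right-hand side of each member is an isothiocyanate: C9 bears the varied group and is joined to C5, C5 to the methylene C1, C1 to N2, and C7 stands between N2 and S8. The right-hand side has the new bond N2-C1, and S8-C9 is gone. C7-S8 and C9-C5 are single on the left and double on the right. N2-C7 is triple on the left and double on the right, and C5-C1 is double on the left and single on the right. C9 is a stereocentre on the left-hand side and an alkene carbon on the right-hand side. The one group changed is the substituent on C9: a cyclopentyl group in the cyclopentyl member, a 2-furyl group in the 2-furyl member. On the left-hand side it sits directly on C9, an atom of the breaking bond S8-C9; on the right-hand side it sits on the same atom, an end of the alkene C9-C5.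

The structures of reactants and products were optimised once, at B3LYP-D3(BJ)/def2-SVP, and both levels use them; either member's reaction energy is a difference between the reactant and the product, each at its lowest located minimum: right-hand side less left-hand side; a difference of 1.0 kcal/mol or less is too close to call; above that, the lower reaction energy is the more negative or less positive one; the four reaction energies are electronic energies, computed for the gas phase.

At B3LYP-D3(BJ)/def2-SVP the cyclopentyl member shows a reaction energy of -12.3 kcal/mol, the 2-furyl member one of -18.5 kcal/mol: the 2-furyl member is lower in reaction energy by 6.2 kcal/mol.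

At B3LYP-D3(BJ)/def2-TZVP the reaction energy of the cyclopentyl member is -8.1 kcal/mol and that of the 2-furyl member -13.8 kcal/mol: the 2-furyl member is lower in reaction energy by 5.7 kcal/mol.

The 2-furyl member's reaction energy less the cyclopentyl member's equals the energy of an exchange on paper, in which the 2-furyl member's reaction runs forwards and the cyclopentyl member's backwards.

From B3LYP-D3(BJ)/def2-SVP to B3LYP-D3(BJ)/def2-TZVP, +4.2 kcal/mol is the shift of the cyclopentyl member's reaction energy and +4.7 kcal/mol that of the 2-furyl member's; with its sign, the difference is -6.2 kcal/mol before and -5.7 kcal/mol after the change, 0.5 kcal/mol apart.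

The count for this class covers 206 pairs built from 148 reactions: one reaction energy shifts by 2.3 kcal/mol and a pair's difference by 0.4 kcal/mol (median sizes); in eight pairs out of ten the difference changes by 0.8 kcal/mol at most; of 152 pairs with a lower member at B3LYP-D3(BJ)/def2-SVP, that member is still the lower at B3LYP-D3(BJ)/def2-TZVP in 145, the other one in none, and the call is too close in 7; that count includes this pair.

In the case of one more pair from this class, carry the difference at B3LYP-D3(BJ)/def2-SVP over unchanged; eight times out of ten the difference at B3LYP-D3(BJ)/def2-TZVP lies within 0.8 kcal/mol of that; the ranking is kept in 145 of 152 ranked pairs; single reaction energies are shifted at least twice as much, 2.3 kcal/mol against 0.4 kcal/mol in the median; what is measured is the change of level, not the error of either level.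

Held against that rule, this pair's difference changes by 0.5 kcal/mol, within the rule's 0.8 kcal/mol; the ranking is the same both times: the 2-furyl member lies lower at B3LYP-D3(BJ)/def2-SVP and at B3LYP-D3(BJ)/def2-TZVP.

How often such an estimate holds was counted on some computed cases of the class; for further cases it may hold less often.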